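Question: which bonds change in this step, what does it make, and how high is its barrier?

In `O=[C:1]1O[CH:8]=[C:5](O)C[O:4]1>>O=[C:1]1O[CH:8]1[C:5]1(O)C[O:4]1`, a hydroxyl group sits on C5, a carbonyl oxygen on C1 and a hydrogen on C8. This step is classed by the bonds that change in it: a carbon-carbon bond forms, a carbon-oxygen bond forms, a carbon-oxygen bond breaks and a carbon-carbon double bond becomes a single bond; the other members are steps that start from one molecule, taken from a public data set and computed anew, that share this pattern. In the steps of one class the same bonds change and the same ones share an atom; the members have at most 10 non-hydrogen atoms.

The reactant is a six-membered cyclic carbonate. Its ring runs from C1 through an oxygen to C8, across a double bond to C5, then through a methylene carbon to O4 and back to C1. In the step, C1-O4 breaks and the six-membered ring is lost. C1-C8 forms, C5-O4 forms, and C5-C8 drops to a single bond. At the saddle point the reacting atoms C1, C8, C5 and O4 form a ring of four atoms.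

The product has two new three-membered rings, each holding one oxygen. One is made of C1, C8 and the oxygen that already linked them, and it carries the carbonyl group on C1. The other is made of C5, O4 and the methylene carbon. C5 now bears the hydroxyl group, O4, the methylene carbon and C8 on single bonds, and C8 bears its hydrogen, the ring oxygen, C1 and C5.

In this class one molecule passes through the saddle point; its barriers here are measured from the minimum at the reactant end of the path, at B3LYP-D3(BJ)/def2-SVP, gas phase, on that level's own geometries and harmonic frequencies. To the electronic barrier is added the change in zero-point energy, the energy that a molecule's vibrations keep even at absolute zero. -2.4 kcal/mol: that is the correction of this step, whose barrier is 82.4 kcal/mol in electronic energy and 80.0 kcal/mol with zero-point energy. Over 120 counted steps of the class: a median correction of -2.5 kcal/mol, -3.4 kcal/mol to -1.7 kcal/mol for four in five; this step's correction lies inside that range. The rule to carry over: electronic barrier less 2.5 kcal/mol gives the barrier with zero-point energy, within 0.9 kcal/mol for at least four in five counted steps. What the median correction gives here, 79.9 kcal/mol, misses the computed 80.0 kcal/mol by 0.1 kcal/mol: inside the margin.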